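`CO[c:8]1[cH:5][cH:2]o[cH:4]1.CCC/[CH:1]=[N:3]/C`

We look first at what sits on the reacting atoms. In the five-membered ring, C2 and C4 each carry one hydrogen and flank the ring oxygen, and the methoxy group stands on C8, next to C4. In the imine, C1 carries a propyl chain and N3 carries a methyl group. We write the step out as `CO[c:8]1[cH:5][cH:2]o[cH:4]1.CCC/[CH:1]=[N:3]/C>>CCC[C@H:1]1[C@@H:2]2O[C@@H:4]([C:8](OC)=[CH:5]2)[N:3]1C`.

As drawn, from left to right, this step is a hetero-Diels-Alder reaction of a diene with a heterodienophile.

Two bonds form, C2-C1 and C4-N3. C1-N3 drops to a single bond, and C5-C8 rises to a double bond, while the ring oxygen ends up bridging C2 and C4. The saddle point is the endo one, with the propyl group as reference, and the reacting atoms form a ring of six atoms there.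

From the structures one would expect the methoxy group on C8 to make the ring more nucleophilic at C2 and C4. The forecaster reasoned that the imine lacked any electron-withdrawing group. That lack of a polarity match should keep the barrier above that of a furan meeting an activated alkene. The forecaster reasoned that the ring would give up its special stabilization on reaction. It expected the methoxy group to stabilize the double bond left in the product. Two new sigma bonds in exchange for two pi bonds should still release energy.

Now we want a height for the climb. Unless the sentence names something else, read every energy as electronic energy at ωB97M-V/def2-TZVP on geometries from B3LYP-D3(BJ)/def2-SVP in the gas phase and every barrier as measured from the separated molecules. For the saddle point the calculation has a barrier of 29.8 kcal/mol in electronic energy above the separated molecules at ωB97M-V/def2-TZVP//B3LYP-D3(BJ)/def2-SVP in the gas phase. As to that height, the blind forecast of 27.0 kcal/mol for the barrier in electronic energy above the separated molecules at ωB97M-V/def2-TZVP//B3LYP-D3(BJ)/def2-SVP in the gas phase turned out 2.8 kcal/mol too low.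

That is the bare electronic number, so we go on through the other kinds of energy. Next in line stands a barrier of 31.1 kcal/mol in electronic energy with zero-point energy above the separated molecules at ωB97M-V/def2-TZVP//B3LYP-D3(BJ)/def2-SVP in the gas phase. Enthalpy brings a barrier of 30.5 kcal/mol in enthalpy above the separated molecules at ωB97M-V/def2-TZVP//B3LYP-D3(BJ)/def2-SVP in the gas phase. At B3LYP-D3(BJ)/def2-SVP in the gas phase, enthalpy in place of electronic energy moves the barrier, counted from the separated molecules, by 0.7 kcal/mol: the two values count as about the same. Next comes a barrier of 44.2 kcal/mol in free energy (harmonic, 1 atm) above the separated molecules at ωB97M-V/def2-TZVP//B3LYP-D3(BJ)/def2-SVP in the gas phase. At B3LYP-D3(BJ)/def2-SVP in the gas phase, free energy (harmonic, 1 atm) in place of electronic energy raises the barrier, counted from the separated molecules, by 14.4 kcal/mol.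

The treatment of low modes after Grimme gives each vibration an entropy between that of a harmonic oscillator and that of a free rotor, closer to the rotor the softer the vibration, while zero-point energy and enthalpy stay harmonic. With that treatment we arrive at a barrier of 45.0 kcal/mol in free energy (low modes after Grimme, 1 atm) above the separated molecules at ωB97M-V/def2-TZVP//B3LYP-D3(BJ)/def2-SVP in the gas phase. In the other standard state we get a barrier of 42.3 kcal/mol in free energy (harmonic, 1 M) above the separated molecules at ωB97M-V/def2-TZVP//B3LYP-D3(BJ)/def2-SVP in the gas phase. The low-mode treatment there gives a barrier of 43.1 kcal/mol in free energy (low modes after Grimme, 1 M) above the separated molecules at ωB97M-V/def2-TZVP//B3LYP-D3(BJ)/def2-SVP in the gas phase.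

Where else can we begin the count? The same saddle point stands at a barrier of 34.9 kcal/mol in electronic energy above the complex of the two partners at ωB97M-V/def2-TZVP//B3LYP-D3(BJ)/def2-SVP in the gas phase. The free-energy count from that zero gives a barrier of 39.5 kcal/mol in free energy (harmonic, 1 atm) above the complex of the two partners at ωB97M-V/def2-TZVP//B3LYP-D3(BJ)/def2-SVP in the gas phase. How far apart do the two zeros lie? Counted from the complex of the two partners the barrier in electronic energy at B3LYP-D3(BJ)/def2-SVP in the gas phase is 6.6 kcal/mol higher than counted from the separated molecules. One caution: in a basis of this size each partner borrows the other's basis functions once the two are close, which lowers the complex and the transition state by a few kcal/mol against the separated molecules (basis-set superposition).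

Where does the step lead? The step comes with a -8.4 kcal/mol reaction energy in electronic energy between the separate, relaxed molecules of the two sides at ωB97M-V/def2-TZVP//B3LYP-D3(BJ)/def2-SVP in the gas phase. The blind forecast of -10.0 kcal/mol for the reaction energy in electronic energy between the separate, relaxed molecules of the two sides at ωB97M-V/def2-TZVP//B3LYP-D3(BJ)/def2-SVP in the gas phase turned out 1.6 kcal/mol too low, which counts as a hit. The path ends on a 0.3 kcal/mol reaction energy in electronic energy between the minima at the two ends of the path at ωB97M-V/def2-TZVP//B3LYP-D3(BJ)/def2-SVP in the gas phase. The path also has a 6.2 kcal/mol reaction energy in electronic energy between the minima at the two ends of the path at B3LYP-D3(BJ)/def2-SVP in the gas phase.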